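`C[C:2]1=[C:4](C(F)(F)F)[CH2:8]O[CH2:5]1>>C[c:2]1[c:4](C(F)(F)F)[cH:8]o[cH:5]1.[H][H]`

`C[C:2]1=[C:4](Oc2ccccc2)[CH2:8]O[CH2:5]1>>C[c:2]1[c:4](Oc2ccccc2)[cH:8]o[cH:5]1.[H][H]`

Taken from left to right as drawn, the one reaction is a loss of dihydrogen from a five-membered ring (a 1,4-elimination across the ring) and so is the other.

The single change between the two structures is the group on C4: trifluoromethyl in the trifluoromethyl member, phenoxy in the phenoxy member. Left-hand side of each reaction: one molecule, a five-membered ring of four carbons and one oxygen, with a methyl group on C2, a double bond between C2 and C4, and two ring carbons, C8 and C5, each bonded to the oxygen and each carrying two hydrogens. Right-hand side: two molecules, a furan ring and dihydrogen. Bond changes, the same for both members: C8-H8 breaks, C5-H5 breaks, and the new bond H8-H5 forms. Inside the ring, C8-C4 rises to a double bond, C2-C5 rises to a double bond, and C4-C2 drops to a single bond. Note on position: the changed group stands on C4 on both sides, which puts it on an atom with two ring bonds that change. C4 is bonded directly to C8, the carbon of the C8-H8 bond. C5 lies two bonds from C4 by way of C2, and the group is further off from the C5-H5 bond.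

Right-hand side less left-hand side, taken between the separate, relaxed molecules of the two sides: that is either member's reaction energy; the reaction energies compared are electronic ones, for the gas phase; which member has the lower, that is the more negative, reaction energy is said only for differences above 1.0 kcal/mol; the structures of reactants and products were optimised once, at B3LYP-D3(BJ)/def2-SVP, and both levels use them.

At B3LYP-D3(BJ)/def2-SVP, 13.0 kcal/mol is computed as the reaction energy of the trifluoromethyl member, 15.5 kcal/mol as that of the phenoxy member: the trifluoromethyl member is lower in reaction energy by 2.5 kcal/mol.

The trifluoromethyl member's reaction energy at ωB97M-V/def2-TZVP amounts to 14.3 kcal/mol, the phenoxy member's to 17.0 kcal/mol; the difference comes to 2.7 kcal/mol, and the lower value belongs to the trifluoromethyl member.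

On paper, the phenoxy member's reaction forwards and the trifluoromethyl member's backwards add up to an exchange, whose energy is the phenoxy member's reaction energy less the trifluoromethyl member's.

As the level changes, the trifluoromethyl member's reaction energy shifts by +1.3 kcal/mol, the phenoxy member's by +1.5 kcal/mol; the difference between the two changes by 0.2 kcal/mol, from +2.5 kcal/mol to +2.7 kcal/mol.

Within the class (213 counted pairs from 178 reactions), this change of level shifts a reaction energy by 1.5 kcal/mol and the difference within a pair by 0.1 kcal/mol, median sizes; in eight pairs out of ten the difference changes by at most 0.3 kcal/mol; a lower member can be named at B3LYP-D3(BJ)/def2-SVP in 88 pairs: at ωB97M-V/def2-TZVP the same member is lower in 83, the other in none, and the call is too close in 5; that count includes this pair.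

In the case of one more pair from this class, take the difference as it stands at B3LYP-D3(BJ)/def2-SVP and use that value at ωB97M-V/def2-TZVP: eight pairs out of ten stay within 0.3 kcal/mol; of the 88 ranked pairs the ranking survives in 83; the 0.1 kcal/mol of a difference compares with 1.5 kcal/mol for a reaction energy on its own: at least double; the accuracy of either level is not what these counts test.

In this pair the difference changes by 0.2 kcal/mol, within the rule's 0.3 kcal/mol; at B3LYP-D3(BJ)/def2-SVP as at ωB97M-V/def2-TZVP, the lower reaction energy belongs to the trifluoromethyl member.

How often such an estimate holds was counted on some computed cases of the class; for further cases it may hold less often.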